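What is the barrier of the step `COC(=O)[C@@:4]12[C@H](Br)[C@@H](C)[C@@H:8]([CH:2]=[CH:3]1)[O:5][C:7]2=O>>COC(=O)[C:4]1=[CH:3][CH:2]=[CH:8][C@H](C)[C@H]1Br.O=[C:7]=[O:5]`, and what does its transition state look like?

The forecaster could see the structures, the bonds that change, the level, the medium and the question; it could see no number of the calculation. As drawn, from left to right, this step is a retro-Diels-Alder loss of carbon dioxide from the bicyclic adduct of a 2-pyrone and an alkene. The reactant holds a six-membered carbocycle spanned by a lactone bridge. The ester group stands on C4. Bromine stands on the saturated ring carbon next to C4, and a methyl group stands on the saturated ring carbon next to C8. The bridge runs from C4 through the carbonyl carbon C7 and through O5 to C8, and the ring keeps a double bond between C2 and C3. As drawn, two bonds break, C4-C7 and C8-O5, and the bridge leaves as carbon dioxide. C4-C3 and C2-C8 rise to double bonds, C3-C2 drops to a single bond, and O5-C7 rises to a double bond.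

The forecaster reasoned that six electrons would shift around a cyclic array, and that both bonds would break in one event. The forecaster argued that C8-O5 should stretch further than C4-C7. It reasoned that the oxygen would pick up carboxylate-like character as that bond stretched, and that C8 would become allylic. The forecaster thought that the ester group on C4 would conjugate with the developing double bond and spread any developing charge. The forecaster reasoned that on the s-cis path this conjugation should be available at the transition state, and that it should hold the barrier down. The forecaster assumed that the release of carbon dioxide would drive the step, and it pictured both bonds only partly stretched at the transition state. The forecaster concluded that the transition state should be central, and it guessed a length for each breaking bond and a height for the barrier.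

The energies come first. Barriers are counted from the reactant at its lowest located minimum; unless something else is named they are given in electronic energy, in the gas phase, at B3LYP-D3(BJ)/def2-TZVP//B3LYP-D3(BJ)/def2-SVP. For the whole step the calculation gives a reaction energy in electronic energy between the separate, relaxed molecules of the two sides at B3LYP-D3(BJ)/def2-TZVP//B3LYP-D3(BJ)/def2-SVP in the gas phase that comes to -22.8 kcal/mol. In the calculation, with the saddle point and the minima on both sides kept as optimised at B3LYP-D3(BJ)/def2-SVP, the barrier in electronic energy above the reactant at its lowest located minimum in the gas phase comes to 29.5 kcal/mol at B3LYP-D3(BJ)/def2-SVP, 29.1 kcal/mol at B3LYP-D3(BJ)/6-31G(d), 34.6 kcal/mol at PBE0-D3(BJ)/def2-SVP, 33.4 kcal/mol at PBE0-D3(BJ)/def2-TZVP and 27.4 kcal/mol at B3LYP-D3(BJ)/def2-TZVP. The blind forecast of 27.0 kcal/mol for the barrier in electronic energy above the reactant at its lowest located minimum at B3LYP-D3(BJ)/def2-TZVP//B3LYP-D3(BJ)/def2-SVP in the gas phase was 0.4 kcal/mol too low, which counts as a hit. Two continuum media come next. Going from the gas phase to the SMD (solvation model based on density) continuum model of acetonitrile at B3LYP-D3(BJ)/def2-SVP, in electronic energy, lowers the barrier, counted from the reactant at its lowest located minimum, by 2.0 kcal/mol. Going from the gas phase to the SMD (solvation model based on density) continuum model of toluene at B3LYP-D3(BJ)/def2-SVP, in electronic energy, moves the barrier, counted from the reactant at its lowest located minimum, by 0.9 kcal/mol, which counts as about the same.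

The geometry comes next. The optimised structures show a C4-C7 distance of 1.55 Å at the reactant end of the path and a C4-C7 distance of 1.86 Å at the transition state. The forecast of 2.12 Å for C4-C7 was 0.26 Å too long. For the carbon-oxygen bond, the same structures show a C8-O5 distance of 1.45 Å at the reactant end of the path and a C8-O5 distance of 2.09 Å at the transition state. The forecast of 2.30 Å for C8-O5 was 0.21 Å too long.

The look of the saddle point remains. The charges are IAO charges and the bond orders are of Wiberg's kind, in the IAO basis, at B3LYP-D3(BJ)/def2-SVP. The bond order of C8-O5 at the transition state, 0.32, is smaller than that of C4-C7, 0.52. Around the ring, the saddle point has a C4-C3 bond order of 1.22 at the transition state, a C2-C8 bond order of 1.37 and a C3-C2 bond order of 1.50. Within the departing bridge it has an O5-C7 bond order of 1.51. C4-C7 has covered 42% of the way to its product bond order, and C8-O5 has covered 65% of the way to its product bond order. On average the two breaking bonds stand at 53% of their change in bond order. The two breaking bonds show a synchronicity of 0.78 at the transition state. The path runs in one stage. The blind forecast that the transition state would be central holds: the transition state is central. On the same geometries the more reliable ωB97M-V/def2-TZVP gives this step a barrier of 36.2 kcal/mol and a reaction energy of -12.6 kcal/mol.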